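Which bonds have to be made and which broken in `CC(C)(C[CH2:5]O)[C:3](=O)[OH:7]>>CC1(C)C[CH:5](O)[C:3]1=O.[OH2:7]`? C5-C3 forms, O7-H5 forms, C5-H5 breaks and C3-O7 breaks. A carbon-carbon bond forms, a hydrogen-oxygen bond forms, a carbon-hydrogen bond breaks and a carbon-oxygen bond breaks: this pattern the step shares with the other members of its class, steps that start from one molecule, all from two public data sets, all recomputed alike. Membership goes by the changing bonds and by which of them share an atom, not by what else the molecule bears; the largest member has 10 non-hydrogen atoms.

What is the starting molecule? It is one open chain, `CC(C)(CCO)C(=O)O`, a carboxylic acid with an alcohol at its other end. No atom in it carries a formal charge.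

What sits at C3? This is the carboxyl carbon. It bears a double-bonded oxygen, the hydroxyl oxygen O7 and a quaternary carbon with two methyl groups.

What sits at C5? This is a methylene carbon that bears the alcohol's hydroxyl group and two hydrogens, one of them H5. Between C3 and C5 the chain holds two carbon atoms, the quaternary one and a further methylene group.

What shape do the reacting atoms take at the saddle point? There C3, O7, H5 and C5 form a ring of four atoms.

What is new in the products? The new bond C5-C3 closes a ring of four carbon atoms in `CC1(C)C[CH:5](O)[C:3]1=O`. C3 now bears a ketone oxygen and two ring carbons, and C5 bears the hydroxyl group, one hydrogen and two ring neighbours' worth of carbon bonds. Water, `[OH2:7]`, carries off O7 with its own hydrogen and the former H5.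

Geometries from B3LYP-D3(BJ)/def2-SVP; on them electronic energies in the gas phase, barriers from the minimum at the reactant end of the path. The barrier of this step: 86.8 kcal/mol at B3LYP-D3(BJ)/def2-SVP; 90.1 kcal/mol at ωB97M-V/def2-TZVP; the move, +3.3 kcal/mol. That move has a median of +2.1 kcal/mol in its class (37 steps computed alike) and runs from +0.9 kcal/mol to +3.9 kcal/mol in eight of ten: this step lies inside that span. For a next step of this class computed alike: add the class's median to the barrier at B3LYP-D3(BJ)/def2-SVP and allow for 1.8 kcal/mol: in eight of ten or more of these steps the sum lay that near the barrier at ωB97M-V/def2-TZVP. Taken as it is, this step's barrier at B3LYP-D3(BJ)/def2-SVP misses the one at ωB97M-V/def2-TZVP by 3.3 kcal/mol; adding the median gives 88.9 kcal/mol and leaves 1.2 kcal/mol: within the allowance. The 37 steps counted include this step.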